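`COC(=O)C[N+:3](=[CH2:1])[O-:4].C/[CH:2]=[CH:8]/C(F)(F)F`

Begin with the ring in which the bonds change: at the saddle point, five reacting atoms make it up, namely C1, N3, O4, C2 and C8. Where do those atoms come from? Here is the step as drawn: `COC(=O)C[N+:3](=[CH2:1])[O-:4].C/[CH:2]=[CH:8]/C(F)(F)F>>COC(=O)C[N:3]1[CH2:1][C@H:8](C(F)(F)F)[C@@H:2](C)[O:4]1`.

As drawn, from left to right, this step is a 1,3-dipolar cycloaddition of a nitrone to an alkene.

Now read the structures with me. C1 is the methylene end of the nitrone, N3 carries the side chain with the ester group, and O4 is the oxygen on N3. N3 bears the positive formal charge and O4 the negative one. On the alkene, C2 carries the methyl group and C8 the trifluoromethyl group. So what must change? C1-C8 forms. O4-C2 forms. C1-N3 drops to a single bond. C8-C2 drops to a single bond. In the product, both formal charges are gone. The saddle point you are looking at is endo, with methyl as the reference group.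

The saddle point and the minima on both sides were optimised at B3LYP-D3(BJ)/def2-SVP, and every other level here is a single point on those geometries. What, then, is open? How high is the barrier at each level, and how far apart do the numbers lie? Unless the sentence names something else, read every energy as electronic energy at B3LYP-D3(BJ)/def2-SVP in the gas phase and every barrier as measured from the separated molecules.

Start with a level that keeps the basis set: from B3LYP-D3(BJ)/def2-SVP to B3LYP/def2-SVP//B3LYP-D3(BJ)/def2-SVP the barrier, counted from the separated molecules, rises by 9.7 kcal/mol; both barriers are in electronic energy in the gas phase. Now take a level with another basis set: from B3LYP-D3(BJ)/def2-SVP to B3LYP-D3(BJ)/6-31G(d)//B3LYP-D3(BJ)/def2-SVP the barrier, counted from the separated molecules, moves by 0.5 kcal/mol: the two values count as about the same; both barriers are in electronic energy in the gas phase. The next level brings a further basis set: from B3LYP-D3(BJ)/def2-SVP to B3LYP-D3(BJ)/def2-TZVP//B3LYP-D3(BJ)/def2-SVP the barrier, counted from the separated molecules, rises by 6.8 kcal/mol; both barriers are in electronic energy in the gas phase. The last one differs in both functional and basis set: from B3LYP-D3(BJ)/def2-SVP to PBE0-D3(BJ)/def2-TZVP//B3LYP-D3(BJ)/def2-SVP the barrier, counted from the separated molecules, rises by 5.2 kcal/mol; both barriers are in electronic energy in the gas phase.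

And where do the barriers themselves stand? On the geometries optimised at B3LYP-D3(BJ)/def2-SVP, the saddle point's and those of the minima on both sides, the barrier in electronic energy above the separated molecules in the gas phase comes to 3.1 kcal/mol at B3LYP-D3(BJ)/def2-SVP, 12.8 kcal/mol at B3LYP/def2-SVP, 2.6 kcal/mol at B3LYP-D3(BJ)/6-31G(d), 9.9 kcal/mol at B3LYP-D3(BJ)/def2-TZVP and 8.3 kcal/mol at PBE0-D3(BJ)/def2-TZVP.

Now you turn to the step as a whole, in the same order of levels. You begin with a -38.0 kcal/mol reaction energy in electronic energy between the separate, relaxed molecules of the two sides at B3LYP-D3(BJ)/def2-SVP in the gas phase. Next comes a -30.6 kcal/mol reaction energy in electronic energy between the separate, relaxed molecules of the two sides at B3LYP/def2-SVP//B3LYP-D3(BJ)/def2-SVP in the gas phase. Then you have a -39.3 kcal/mol reaction energy in electronic energy between the separate, relaxed molecules of the two sides at B3LYP-D3(BJ)/6-31G(d)//B3LYP-D3(BJ)/def2-SVP in the gas phase. After that stands a -28.6 kcal/mol reaction energy in electronic energy between the separate, relaxed molecules of the two sides at B3LYP-D3(BJ)/def2-TZVP//B3LYP-D3(BJ)/def2-SVP in the gas phase. The list closes with a -37.6 kcal/mol reaction energy in electronic energy between the separate, relaxed molecules of the two sides at PBE0-D3(BJ)/def2-TZVP//B3LYP-D3(BJ)/def2-SVP in the gas phase.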